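Start with the groups on the reacting atoms, and read them off the drawing: `COc1cccc([C:2]2=[C:4](C)[CH2:6][N:9]=[N:3][CH2:5]2)c1>>COc1cccc([C:2]([C:4](C)=[CH2:6])=[CH2:5])c1.[N:9]#[N:3]`. The step drawn here, read from left to right, is a retro-Diels-Alder loss of dinitrogen from a 3,6-dihydropyridazine to a diene.

What sits where? The molecule on the left is a single ring of six atoms: C2, C4, C6, N9, N3 and C5, in that order, with C5 bonded back to C2. C2 carries a benzene ring, and that benzene ring has a methoxy group meta to the point of attachment. C4, joined to C2 by the ring's carbon-carbon double bond, carries a methyl group. The two substituted ring atoms are therefore neighbours, and they are the pair joined by that double bond.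

And which atoms flank the nitrogens? C6 and C5 are both methylene carbons, each with two hydrogens and no other substituent. C6 is bonded to C4 and N9, and C5 is bonded to C2 and N3. N9 and N3 are joined by a double bond and carry nothing beyond their ring bonds.

Which bonds change? Two bonds break, C6-N9 and C5-N3, one on each side of the nitrogen pair. N3-N9 rises to a triple bond, and these two atoms make up the dinitrogen among the products. C6-C4 rises to a double bond, C2-C5 rises to a double bond, and C4-C2 drops to a single bond.

What remains on the carbon side? The open-chain diene `[CH2:6]=[C:4](C)[C:2](=[CH2:5])c1cccc(OC)c1`, with its two new double bonds ending in C5 and C6 as terminal methylene carbons. C2 keeps the aryl group and C4 keeps its methyl group.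

Counted from the reactant at its lowest located minimum; in this class one molecule passes through the saddle point; all at B3LYP-D3(BJ)/def2-SVP in the gas phase, the geometries and harmonic frequencies too. The energy that vibrations keep at absolute zero, the zero-point energy, differs between starting point and saddle point: that difference is added. A correction of -1.9 kcal/mol leads from 11.9 kcal/mol in electronic energy to 10.0 kcal/mol with zero-point energy. In the 337 reactions counted for this class the median correction is -1.8 kcal/mol, four in five from -2.0 kcal/mol to -1.6 kcal/mol. A margin of 0.2 kcal/mol around the electronic barrier less 1.8 kcal/mol took in at least four in five of these reactions: keep it for a further reaction. What the median correction gives here, 10.1 kcal/mol, misses the computed 10.0 kcal/mol by 0.1 kcal/mol: inside the margin.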